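`C[Si](C)(C)C/[CH:1]=[CH:2]/[O:4][CH2:3][C:9]#[CH:6]`

You start with the groups at the reacting atoms, a trimethylsilylmethyl group on C1 and a terminal hydrogen on C6, as drawn: `C[Si](C)(C)C/[CH:1]=[CH:2]/[O:4][CH2:3][C:9]#[CH:6]>>C[Si](C)(C)C[C@H:1]([CH:6]=[C:9]=[CH2:3])[CH:2]=[O:4]`. As drawn, from left to right, this step is a propargyl Claisen-type [3,3]-sigmatropic rearrangement to an allene. What is the reactant? It is one molecule, an ether: O4 joins a vinyl carbon, C2, on one side and a propargyl methylene, C3, on the other. C2 bears one hydrogen and stands in a double bond to C1, and C1 bears one hydrogen and the methylene that carries the trimethylsilyl group. C3 bears two hydrogens and is joined to C9, and C9 stands in a triple bond to C6, the alkyne end with its one hydrogen. Where do the two ends of this chain meet? At C1 and C6, which are not bonded in the reactant. Read along the chain from C1 through C2, O4, C3 and C9 to C6, and you have the six reacting atoms; at the saddle point they form a ring of six atoms. Which bonds change? C1-C6 forms and O4-C3 breaks. C2-O4 rises to a double bond, and C1-C2 drops to a single bond. C3-C9 rises to a double bond, and C9-C6 drops from a triple to a double bond. No bond to silicon changes. What is new in the product? It holds an aldehyde at C2 and an allene running from C6 through C9 to C3, with C3 as its methylene end. C1 now bears hydrogen, the trimethylsilylmethyl group, the aldehyde carbon C2 and the allene carbon C6, and it is drawn as a stereocentre. B3LYP-D3(BJ)/def2-SVP, gas phase, for energies, geometries and harmonic frequencies alike; in this class one molecule passes through the saddle point, and both barriers count from the reactant at its lowest located minimum. Vibrations keep half a quantum each even at absolute zero: the zero-point energy; its change on the way to the saddle point goes into the barrier. A correction of -1.8 kcal/mol leads from 25.9 kcal/mol in electronic energy to 24.1 kcal/mol with zero-point energy. 177 reactions of the class are counted: their median correction is -1.8 kcal/mol, and four of five run from -2.0 kcal/mol to -1.1 kcal/mol. For a further reaction of the class: its electronic barrier less 1.8 kcal/mol, margin 0.7 kcal/mol: enough in at least four of five counted reactions. For this reaction the median correction gives 24.1 kcal/mol, the computed barrier 24.1 kcal/mol: a gap of 0.0 kcal/mol, inside the margin.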